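`COC(=O)[c:3]1o[cH:4][cH:5][cH:2]1.C1COC([CH:9]=[O:7])O1`

The ester group sits on C3 of the furan ring, right beside the ring oxygen, while C4, the other carbon beside that oxygen, carries a hydrogen. The aldehyde carbon C9 carries a hydrogen and a five-membered ring with two oxygens, and the aldehyde oxygen is O7. The reaction as drawn is `COC(=O)[c:3]1o[cH:4][cH:5][cH:2]1.C1COC([CH:9]=[O:7])O1>>COC(=O)[C@@:3]12O[C@@H:4]([CH:5]=[CH:2]1)[C@@H:9](C1OCCO1)[O:7]2`. As drawn, from left to right, this step is a hetero-Diels-Alder reaction of a diene with a heterodienophile. Two bonds form, C4-C9 and C3-O7. C9-O7, C4-C5 and C2-C3 each drop to a single bond, and C5-C2 gains double-bond character. At the transition state the reacting atoms form a ring of six atoms, and the arrangement is endo.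

From these structures the forecaster reasoned that the furan ring must give up its ring stabilization, and it expected that loss to raise the barrier. Trading a carbon-oxygen double bond for a single bond should also pay less than the same trade at an alkene. The forecaster reasoned that the ester group would pull electron density from the diene and would work against an electron-poor aldehyde partner. The forecaster concluded that the ring's lost stabilization and the weak ether bond would nearly cancel the gain from the new bonds.

How high the step climbs is the next question. Here the level is ωB97M-V/def2-TZVP//B3LYP-D3(BJ)/def2-SVP in the gas phase, energies are told in electronic energy and a barrier is measured from the separated molecules, save where something else is named. The calculation places the saddle point at a barrier of 20.9 kcal/mol in electronic energy above the separated molecules at ωB97M-V/def2-TZVP//B3LYP-D3(BJ)/def2-SVP in the gas phase. The blind forecast of 31.0 kcal/mol for the barrier in electronic energy above the separated molecules at ωB97M-V/def2-TZVP//B3LYP-D3(BJ)/def2-SVP in the gas phase proved 10.1 kcal/mol too high.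

That number is one of several for the same saddle point. With zero-point energy included, the step shows a barrier of 22.6 kcal/mol in electronic energy with zero-point energy above the separated molecules at ωB97M-V/def2-TZVP//B3LYP-D3(BJ)/def2-SVP in the gas phase. The enthalpy counterpart is a barrier of 21.7 kcal/mol in enthalpy above the separated molecules at ωB97M-V/def2-TZVP//B3LYP-D3(BJ)/def2-SVP in the gas phase. The free energy of activation is the Gibbs energy of the saddle point minus that of the starting molecules in their standard state, the quantity that enters a rate expression. The harmonic treatment gives a barrier of 36.7 kcal/mol in free energy (harmonic, 1 atm) above the separated molecules at ωB97M-V/def2-TZVP//B3LYP-D3(BJ)/def2-SVP in the gas phase. A change of standard state leads to a barrier of 34.8 kcal/mol in free energy (harmonic, 1 M) above the separated molecules at ωB97M-V/def2-TZVP//B3LYP-D3(BJ)/def2-SVP in the gas phase. Treating the low modes separately yields a barrier of 37.3 kcal/mol in free energy (low modes after Grimme, 1 atm) above the separated molecules at ωB97M-V/def2-TZVP//B3LYP-D3(BJ)/def2-SVP in the gas phase. The same treatment at the other standard state arrives at a barrier of 35.4 kcal/mol in free energy (low modes after Grimme, 1 M) above the separated molecules at ωB97M-V/def2-TZVP//B3LYP-D3(BJ)/def2-SVP in the gas phase.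

The geometries stay fixed for the next comparison, and only the level of theory changes. The barrier in electronic energy above the separated molecules in the gas phase, always with the saddle point and the minima on both sides as optimised at B3LYP-D3(BJ)/def2-SVP, comes to 18.7 kcal/mol at B3LYP-D3(BJ)/def2-SVP, 18.3 kcal/mol at B3LYP-D3(BJ)/6-31G(d), 19.0 kcal/mol at M06-2X/6-31G(d) and 20.9 kcal/mol at ωB97M-V/def2-TZVP. Two of those entries can be held against the level of the optimisation. With B3LYP-D3(BJ)/def2-SVP as the reference, B3LYP-D3(BJ)/6-31G(d)//B3LYP-D3(BJ)/def2-SVP moves the barrier, counted from the separated molecules, by no more than 0.4 kcal/mol, in electronic energy in the gas phase: the two values count as about the same. With B3LYP-D3(BJ)/def2-SVP as the reference, M06-2X/6-31G(d)//B3LYP-D3(BJ)/def2-SVP moves the barrier, counted from the separated molecules, by no more than 0.3 kcal/mol, in electronic energy in the gas phase: the two values count as about the same.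

Four continuum media come last. The barrier, counted from the separated molecules, rises by 1.4 kcal/mol on the way from the gas phase into a conductor-like polarizable continuum model of acetonitrile, at B3LYP-D3(BJ)/def2-SVP, in electronic energy. The barrier, counted from the separated molecules, moves by 0.9 kcal/mol on the way from the gas phase into the SMD (solvation model based on density) continuum model of acetonitrile, at B3LYP-D3(BJ)/def2-SVP, in electronic energy: the two values count as about the same. The barrier, counted from the separated molecules, moves by 0.8 kcal/mol on the way from the gas phase into a conductor-like polarizable continuum model of toluene, at B3LYP-D3(BJ)/def2-SVP, in electronic energy: the two values count as about the same. The barrier, counted from the separated molecules, moves by 0.8 kcal/mol on the way from the gas phase into the SMD (solvation model based on density) continuum model of toluene, at B3LYP-D3(BJ)/def2-SVP, in electronic energy: the two values count as about the same.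

Where the step leads is the last question. The step has a 2.4 kcal/mol reaction energy in electronic energy between the separate, relaxed molecules of the two sides at ωB97M-V/def2-TZVP//B3LYP-D3(BJ)/def2-SVP in the gas phase. The blind forecast of -3.0 kcal/mol for the reaction energy in electronic energy between the separate, relaxed molecules of the two sides at ωB97M-V/def2-TZVP//B3LYP-D3(BJ)/def2-SVP in the gas phase proved 5.4 kcal/mol too low. The path has an 8.2 kcal/mol reaction energy in electronic energy between the minima at the two ends of the path at ωB97M-V/def2-TZVP//B3LYP-D3(BJ)/def2-SVP in the gas phase. The path also has a 16.1 kcal/mol reaction energy in electronic energy between the minima at the two ends of the path at B3LYP-D3(BJ)/def2-SVP in the gas phase.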